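Start with what surrounds the reacting atoms in the reactant, `Cc1ccc([C:9](/[CH:3]=[C:6](/C)[O:2][C:1](C)=O)=[O:7])cc1`. C1 is the carbonyl carbon of an acetyl group: it carries a methyl group and its own doubly bonded oxygen, and it is tied through O2 to C6. C6 bears a methyl group as well and is joined by a double bond to C3, a carbon with one hydrogen. C3 is bonded to C9, the ketone carbon, whose carbonyl oxygen is O7. C9 also carries an aromatic ring, and that ring has a methyl group opposite the point of attachment. As drawn, O2 and C9 are cis across the double bond between C6 and C3. The molecule is therefore an enol acetate at one end of the chain and an aryl ketone at the other.

In this step the acetyl group moves from one oxygen of the chain to the other. O7-C1 forms and O2-C1 breaks, while C1 keeps its methyl group and its carbonyl oxygen. Along the chain, C9-C3 rises to a double bond and C6-O2 rises to a double bond, while O7-C9 drops to a single bond and C3-C6 drops to a single bond.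

The product, `Cc1ccc(/[C:9](=[CH:3]/[C:6](C)=[O:2])[O:7][C:1](C)=O)cc1`, is an isomer of the reactant, again an enol acetate and a ketone, with the two ends changing roles. The acetate now stands on C9, which keeps the aromatic ring. C6 keeps its methyl group and is now the ketone carbon, with O2 as its carbonyl oxygen. C3 keeps its hydrogen and lies between them. As drawn, O7 and C6 are cis across the double bond between C9 and C3.

This reaction's class has a card, which rests on 35 reactions of our own computing; each is, as drawn, a 1,5-shift of an acyl group between the two oxygens of an enol ester of a 1,3-dicarbonyl compound, and has a path that joins its two ends; all of them start from an enol formate, acetate or other ester formed at the acetyl group of a 1,3-diketone, or an enol acetate formed at the formyl group of a 3-oxoaldehyde, and have 14 to 23 non-hydrogen atoms in all; this reaction, of which the same holds, is not among them. The level is ωB97M-V/def2-TZVP//B3LYP-D3(BJ)/def2-SVP in the gas phase, the energies are electronic, and a barrier counts from the minimum at the reactant end of the path. On the card the middle eight tenths of the barriers run from 12.4 kcal/mol to 16.6 kcal/mol, around a median of 14.5 kcal/mol: that median is the estimate for this reaction. Tried on its own members, each left out in turn, the median of the others misses the calculated barrier by 1.1 kcal/mol on the mean; 77% of these estimates lie within two kcal/mol. This reaction's barrier from the calculation itself is 13.6 kcal/mol. This barrier lies inside the span in which eight of ten of the card's barriers lie. The estimate came out 0.9 kcal/mol too high, a miss about as large as the card's mean error of 1.1 kcal/mol. At the saddle point, for O7-C1 the card's middle eight tenths run from 1.67 Å to 1.78 Å; the median of all, 1.75 Å, is the estimate; the calculated length, 1.73 Å, lies 0.02 Å from it; for O2-C1 the card's middle eight tenths run from 1.68 Å to 1.80 Å; the median of all, 1.76 Å, is the estimate; the calculated length, 1.73 Å, lies 0.03 Å from it. As judged by how far its bonds have changed, the saddle point is central.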